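`[Pd+:4]<-1(<-[CH2:2]=[CH:3]1C#N)([c:6]1cc(NC[C@@]2(CC(C)(C)C[C@H](O)C2)C)cc(S(N)(=O)=O)c1)(<-[P:1](C)(C)C)<-[P:5](C)(C)C>>[Pd+:4]1<-2(<-[P:5](C)(C)C)(<-[c:6]3(cc(S(=O)(N)=O)cc(NC[C@]4(C[C@@H](O)CC(C)(C4)C)C)[cH]32)[CH2:2][C@H:3]1C#N)<-[P:1](C)(C)C`

I start at the far end, at the hydroxyl on the cyclohexane ring. A ring carbon there holds a pair of methyl groups. Another ring carbon holds a methyl and a methylene. That methylene leads through an amine nitrogen to the benzene ring, which also holds a sulfonamide. I follow the ring to C6, and C6 is bonded to Pd4. Pd4 also holds the alkene carbons C2 and C3, and C3 carries a nitrile. Arrows in the drawing mark atoms through which ligands lend electrons to the metal, and neighbouring carbons with arrows are held side-on as one unit. At the start Pd4 carries two trimethylphosphine ligands. The step is the shift of an aryl carbon from cationic palladium to a bound alkene. As drawn, C6-C2 forms, Pd4-C2 breaks, Pd4-C6 loosens and the C3-C2 double bond becomes single. Both geometries and energies are those of OrbMol v2, which is a neural network potential. The complex holds one positive charge in all, with no counterion. Only this one step of the cycle was calculated. Now I set the forecast beside it.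

The forecaster was given the drawing, the kind of step, the method and a note on the starting form, and no number. The forecaster saw the alkene beside the aryl group and judged that no ligand had to move before the shift, with little of the barrier spent on rotation. A cationic centre that lost no ligand pointed it to a moderate barrier, and it weighed the strongly donating phosphines, which made the metal less electrophilic but also weakened its hold on the electron-poor alkene, against the nitrile-bearing alkene as a good acceptor. It reasoned that the aryl carbon attacked the unsubstituted terminus C2, leaving the metal on C3, where the nitrile stabilised the new metal-carbon bond. It counted the ring substituents as a minor cost, as they stood away from the metal. At the top it pictured a four-centre arrangement, with the ring turned out of the plane and C6 bridging towards C2, in a fairly early-to-central migration where the metal bond to C6 stretched only a little, as the ipso carbon stayed bound. For the finish it set a new carbon-carbon sigma bond and a metal-alkyl bond against the lost metal-alkene and metal-aryl bonds. Side-on contact of the ipso and ortho carbons, filling the vacant site, made the step clearly downhill in its view.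

Now the path itself. At the start the alkene already lies near the plane of the other ligands, and the cost of turning it from an upright form is not counted. On Pd4, C6 lies opposite P1 at the start and C3 opposite P5 at the end, and no rearranged form was calculated. I take the new bond first. C6-C2 is 2.59 Å at the outset, 2.09 Å at the top and 1.51 Å at the finish. At the outset Pd4-C6 is 2.05 Å, at the top 2.13 Å. Pd4-C2 moves from 2.41 Å at the outset to 2.31 Å at the top and to 2.81 Å at the finish. Pd4-C3 is 2.15 Å at the top and 2.09 Å at the finish. C3-C2 passes from 1.36 Å through 1.42 Å at the top to 1.53 Å. Then the phosphines. Pd4-P1 stands at 2.34 Å at the top, against 2.42 Å at the outset and 2.26 Å at the finish. At the outset Pd4-P5 is 2.31 Å, at the top 2.34 Å, at the finish 2.41 Å. At the outset the angle C6-Pd4-C3 is 102°, at the top 92°. The ring that moved stays on Pd4 at the end, side-on through C6 and its neighbour. Now I check the forecast geometry. The guess for C6-C2 in the transition state, 2.03 Å, proved 0.06 Å too short. The guess for Pd4-C6 in the transition state, 2.12 Å, came out 0.01 Å too short.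

OrbMol v2 imitates ωB97M-V/def2-TZVPD, and a small network trained at that level on like steps corrected the electronic energies. I read the energies now. Numbers mean gas-phase electronic energy, measured from the first minimum. The path passes through a saddle point 6.2 kcal/mol above the start. The path was traced from a single initial conformer. For the barrier the forecast was 16.0 kcal/mol, 9.8 kcal/mol too high. The step ends 27.6 kcal/mol below its start. That leaves 33.8 kcal/mol for the reverse step. On the end minus the start the forecaster said -15.0 kcal/mol, which is 12.6 kcal/mol too high.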